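I have this step in front of me, `C[c:7]1[n:8][c:3](C)[nH:9][c:2]1O>>[H]/[N:9]=[C:2](\O)[C:7]1(C)[N:8]=[C:3]1C`: which bonds have to change, and how far does its barrier depend on the kind of calculation?

Start with the bonds that have to be made and broken: C3-C7 has to form and N9-C3 has to break. A class means here the same pattern of bonds that form, break or change their order, between the same elements; its members are steps of two public data sets, computed anew.

Now the reactant. It is an imidazole, a five-membered ring that runs from C7 to N8, on to C3, on to N9, on to C2 and back to C7. Three of its ring atoms are carbons and two are nitrogens. C7 bears a methyl group, C3 bears a second methyl group, C2 bears a hydroxyl group and N9 bears a hydrogen. N8 carries no substituent. Look at where the new bond falls. C3 and C7 are both neighbours of N8, and they are joined to each other by no bond in the reactant, so C3-C7 closes a link across the ring. Each end of that new bond carries a methyl group. N9-C3 is a ring bond, so once it breaks, the five-membered ring is open. Two further changes can be read off the drawing: C2-C7 drops to a single bond, and N9-C2 rises to a double bond. Both sides of the reaction are neutral, and the hydrogen on N9 stays on N9.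

What is new in the product is a three-membered ring of C3, C7 and N8, an azirine with a double bond between C3 and N8. C7 now bears its methyl group and C2 outside that ring, and C2 bears the hydroxyl group and the double bond to N9.

Electronic energies in the gas phase, barriers from the minimum at the reactant end of the path; both levels on geometries from B3LYP-D3(BJ)/def2-SVP.

-1.1 kcal/mol: by so much this step's barrier moves from M06-2X/def2-TZVP, 91.6 kcal/mol, to ωB97M-V/def2-TZVP, 90.5 kcal/mol. That move has a median of -1.0 kcal/mol in its class (52 steps computed alike) and runs from -1.5 kcal/mol to -0.6 kcal/mol in eight of ten: this step lies inside that span. What to allow for on a next step of this class computed alike: 0.5 kcal/mol around the barrier at M06-2X/def2-TZVP with the class's median added, as in eight of ten or more of these steps. This step's own sum, 90.6 kcal/mol, misses its barrier at ωB97M-V/def2-TZVP by 0.1 kcal/mol: within the allowance; taken as it is, the barrier at M06-2X/def2-TZVP misses that at ωB97M-V/def2-TZVP by 1.1 kcal/mol; this step is itself among the 52 steps counted.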